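In `C[C:6]1=[CH:3][C:7](=O)[C@:1]1(C)CC#N>>C/[C:6]([CH:3]=[C:7]=O)=[C:1](/C)CC#N`, C1 carries a methyl group and a cyanomethyl group, C6 carries a methyl group, C3 carries one hydrogen, and C7 bears the carbonyl oxygen. The reactant holds a four-membered ring. C7-C1 breaks, C7-C3 and C6-C1 rise to double bonds, and C3-C6 drops to a single bond.

The step drawn here, read from left to right, is an electrocyclic ring opening of a cyclobutenone to a vinylketene.

What should this cost? The forecaster reasoned that twisting the breaking bond would set the barrier. It thought that the two saturated groups on C1 would neither help nor hinder much. The forecaster expected a barrier close to that of simple alkyl-substituted cyclobutenones and somewhat below the parent.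

And which side should lie lower? The forecaster thought that opening the ring and gaining alkene substitution should favour the product. The cost of turning a normal carbonyl into a ketene was expected to nearly cancel that gain. The forecaster concluded that the substituted double bond would tip the balance toward the open form.

How high is the climb? For all that comes next, barriers are counted from the reactant at its lowest located minimum; unless something else is named they are given in electronic energy, in the gas phase, at ωB97M-V/def2-TZVP//B3LYP-D3(BJ)/def2-SVP. The ring opening has a barrier in electronic energy above the reactant at its lowest located minimum at ωB97M-V/def2-TZVP//B3LYP-D3(BJ)/def2-SVP in the gas phase that comes to 32.8 kcal/mol. The blind forecast of 30.0 kcal/mol for the barrier in electronic energy above the reactant at its lowest located minimum at ωB97M-V/def2-TZVP//B3LYP-D3(BJ)/def2-SVP in the gas phase came out 2.8 kcal/mol too low.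

What happens when the kind of energy changes? The first correction brings a barrier in electronic energy with zero-point energy above the reactant at its lowest located minimum at ωB97M-V/def2-TZVP//B3LYP-D3(BJ)/def2-SVP in the gas phase that comes to 31.1 kcal/mol. The enthalpy of activation is the heat content of the saddle point minus that of the reactant, with vibrational and thermal energy included. The saddle point then shows a barrier in enthalpy above the reactant at its lowest located minimum at ωB97M-V/def2-TZVP//B3LYP-D3(BJ)/def2-SVP in the gas phase that comes to 31.1 kcal/mol. The next entry is a barrier in free energy (harmonic, 1 atm) above the reactant at its lowest located minimum at ωB97M-V/def2-TZVP//B3LYP-D3(BJ)/def2-SVP in the gas phase that comes to 30.9 kcal/mol. Treating the vibrations differently gives a barrier in free energy (low modes after Grimme, 1 atm) above the reactant at its lowest located minimum at ωB97M-V/def2-TZVP//B3LYP-D3(BJ)/def2-SVP in the gas phase that comes to 31.1 kcal/mol. The other standard state brings a barrier in free energy (harmonic, 1 M) above the reactant at its lowest located minimum at ωB97M-V/def2-TZVP//B3LYP-D3(BJ)/def2-SVP in the gas phase that comes to 30.9 kcal/mol and a barrier in free energy (low modes after Grimme, 1 M) above the reactant at its lowest located minimum at ωB97M-V/def2-TZVP//B3LYP-D3(BJ)/def2-SVP in the gas phase that comes to 31.1 kcal/mol.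

What do other levels give on the same structures? Keeping the structures of the saddle point and of the minima on both sides as B3LYP-D3(BJ)/def2-SVP gave them, the barrier in electronic energy above the reactant at its lowest located minimum in the gas phase is 29.5 kcal/mol at B3LYP-D3(BJ)/def2-SVP, 28.1 kcal/mol at B3LYP-D3(BJ)/def2-TZVP, 34.9 kcal/mol at ωB97X-D/def2-SVP and 32.8 kcal/mol at ωB97M-V/def2-TZVP. With the functional kept, set against B3LYP-D3(BJ)/def2-SVP, B3LYP-D3(BJ)/def2-TZVP//B3LYP-D3(BJ)/def2-SVP lowers the barrier, counted from the reactant at its lowest located minimum, by 1.3 kcal/mol, both in electronic energy in the gas phase. With the basis set kept, set against B3LYP-D3(BJ)/def2-SVP, ωB97X-D/def2-SVP//B3LYP-D3(BJ)/def2-SVP raises the barrier, counted from the reactant at its lowest located minimum, by 5.4 kcal/mol, both in electronic energy in the gas phase.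

Does a surrounding continuum move the climb? Going from the gas phase to a conductor-like polarizable continuum model of acetonitrile at B3LYP-D3(BJ)/def2-SVP, in electronic energy, raises the barrier, counted from the reactant at its lowest located minimum, by 1.2 kcal/mol, and going from the gas phase to the SMD (solvation model based on density) continuum model of acetonitrile at B3LYP-D3(BJ)/def2-SVP, in electronic energy, raises the barrier, counted from the reactant at its lowest located minimum, by 1.4 kcal/mol. The second medium remains: going from the gas phase to a conductor-like polarizable continuum model of toluene at B3LYP-D3(BJ)/def2-SVP, in electronic energy, moves the barrier, counted from the reactant at its lowest located minimum, by 0.7 kcal/mol, which counts as about the same, and going from the gas phase to the SMD (solvation model based on density) continuum model of toluene at B3LYP-D3(BJ)/def2-SVP, in electronic energy, moves the barrier, counted from the reactant at its lowest located minimum, by 0.9 kcal/mol, which counts as about the same.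

Where does the step lead? The path has a reaction energy of 5.1 kcal/mol in electronic energy between the minima at the two ends of the path at ωB97M-V/def2-TZVP//B3LYP-D3(BJ)/def2-SVP in the gas phase. It also has a reaction energy of 3.3 kcal/mol in electronic energy between the minima at the two ends of the path at B3LYP-D3(BJ)/def2-SVP in the gas phase. The calculation finds a reaction energy of 4.8 kcal/mol in electronic energy between the separate, relaxed molecules of the two sides at ωB97M-V/def2-TZVP//B3LYP-D3(BJ)/def2-SVP in the gas phase. The blind forecast of -3.0 kcal/mol for the reaction energy in electronic energy between the separate, relaxed molecules of the two sides at ωB97M-V/def2-TZVP//B3LYP-D3(BJ)/def2-SVP in the gas phase came out 7.8 kcal/mol too low.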